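Let us start with the ring of six reacting atoms at the saddle point of `CC(=O)N[c:1]1o[cH:6][cH:2][cH:7]1.FC(F)C[CH:3]=[O:9]>>CC(=O)N[C@:1]12O[C@H:6]([CH:2]=[CH:7]1)[O:9][C@@H:3]2CC(F)F`: going round it, we pass C1, C7, C2, C6, O9 and C3. On the left of the arrow we have the diene `CC(=O)N[c:1]1[cH:7][cH:2][cH:6]o1`, a five-membered ring that holds one oxygen and carries the nitrogen of the acetamide group on C1. C6 stands on the other side of that ring oxygen. Its partner is `[O:9]=[CH:3]CC(F)F`, an aldehyde with C3 as the carbonyl carbon, O9 as the carbonyl oxygen and the difluoroethyl group on C3.

As drawn, from left to right, this step is a hetero-Diels-Alder reaction of a diene with a heterodienophile.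

Let us read the two sides with a pen in hand. C1-C3 is a new bond, C6-O9 is a new bond, and C3-O9 drops to a single bond. Inside the five-membered ring, C1-C7 and C2-C6 each drop to a single bond, and C7-C2 rises to a double bond. On the right of the arrow, C1 carries the nitrogen, the old ring oxygen, C7 and C3, while C6 carries the old ring oxygen, O9, C2 and a hydrogen.

The saddle point of this step is endo. We have it, and the minima on both sides, optimised at B3LYP-D3(BJ)/def2-SVP in the gas phase, and every other level on our board is a single point on those geometries. How high is the saddle point at the level that found it? What reaction energy goes with it? And how far does each number differ from level to level?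

Unless something else is named, barriers are counted from the separated molecules and given in electronic energy, in the gas phase, at B3LYP-D3(BJ)/def2-SVP. We begin with the level of the optimisation, where the calculation gives a barrier of 23.0 kcal/mol in electronic energy above the separated molecules at B3LYP-D3(BJ)/def2-SVP in the gas phase. For the step as drawn, we write beside it a 2.4 kcal/mol reaction energy in electronic energy between the separate, relaxed molecules of the two sides at B3LYP-D3(BJ)/def2-SVP in the gas phase.

Next on the board come the two levels that share a functional, one basis set after the other. The first of the pair yields a barrier of 21.8 kcal/mol in electronic energy above the separated molecules at M06-2X/6-31G(d)//B3LYP-D3(BJ)/def2-SVP in the gas phase. Its entry for the step as drawn is a -4.6 kcal/mol reaction energy in electronic energy between the separate, relaxed molecules of the two sides at M06-2X/6-31G(d)//B3LYP-D3(BJ)/def2-SVP in the gas phase. From B3LYP-D3(BJ)/def2-SVP to M06-2X/6-31G(d)//B3LYP-D3(BJ)/def2-SVP the barrier, counted from the separated molecules, falls by 1.2 kcal/mol; both barriers are in electronic energy in the gas phase.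

Now the second basis set. This single point yields a barrier of 27.0 kcal/mol in electronic energy above the separated molecules at M06-2X/def2-TZVP//B3LYP-D3(BJ)/def2-SVP in the gas phase. Beside it we note a 1.2 kcal/mol reaction energy in electronic energy between the separate, relaxed molecules of the two sides at M06-2X/def2-TZVP//B3LYP-D3(BJ)/def2-SVP in the gas phase. From B3LYP-D3(BJ)/def2-SVP to M06-2X/def2-TZVP//B3LYP-D3(BJ)/def2-SVP the barrier, counted from the separated molecules, rises by 4.0 kcal/mol; both barriers are in electronic energy in the gas phase.

One level remains, and it brings another functional to the board. Here the computed entry is a barrier of 28.5 kcal/mol in electronic energy above the separated molecules at ωB97X-D/def2-TZVP//B3LYP-D3(BJ)/def2-SVP in the gas phase. The last line for the step as drawn carries a 3.0 kcal/mol reaction energy in electronic energy between the separate, relaxed molecules of the two sides at ωB97X-D/def2-TZVP//B3LYP-D3(BJ)/def2-SVP in the gas phase. From B3LYP-D3(BJ)/def2-SVP to ωB97X-D/def2-TZVP//B3LYP-D3(BJ)/def2-SVP the barrier, counted from the separated molecules, rises by 5.5 kcal/mol; both barriers are in electronic energy in the gas phase.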